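In `O=[C:9]=[CH:6]Cl`, C6 carries a chlorine atom and a hydrogen and is doubly bonded to C9, and C9 carries a doubly bonded oxygen of its own. In `C1CCC(C[CH:1]=[O:4])C1`, C1 carries a hydrogen and a methylene group and is doubly bonded to O4. That methylene group leads on to a ring of five carbon atoms. The reaction as drawn joins these two molecules: `O=[C:9]=[CH:6]Cl.C1CCC(C[CH:1]=[O:4])C1>>O=[C:9]1[C@@H:6](Cl)[C@H:1](CC2CCCC2)[O:4]1`. Two bonds form, C6-C1 and C9-O4, and C6-C9 and C1-O4 each drop to a single bond. In the product C6 still carries the chlorine atom and C1 still carries the methylene group, and these two atoms now stand next to each other. C9 keeps its doubly bonded oxygen, and O4 now links C9 to C1. The new ring has four atoms. The step drawn here, read from left to right, is a [2+2] cycloaddition of a ketene with a carbonyl compound to a beta-lactone.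

The drawing fixes which bonds change, and it carries no energy. How high is the barrier on the way to the product? How much does that number move when the level changes? And what energy separates the two ends of the path?

What follows is electronic energy at ωB97M-V/def2-TZVP on geometries from B3LYP-D3(BJ)/def2-SVP in the gas phase wherever nothing else is named, with each barrier counted from the complex of the two partners. For this step, the calculation finds a 20.6 kcal/mol barrier in electronic energy above the complex of the two partners at ωB97M-V/def2-TZVP//B3LYP-D3(BJ)/def2-SVP in the gas phase. That value belongs to one saddle point, and the same saddle point carries other values, each correct for what it is. With the saddle point and the minima on both sides kept as optimised at B3LYP-D3(BJ)/def2-SVP, the barrier in electronic energy above the complex of the two partners in the gas phase comes to 18.4 kcal/mol at B3LYP-D3(BJ)/def2-SVP, 15.9 kcal/mol at B3LYP/6-31G(d), 15.4 kcal/mol at PBE0-D3(BJ)/def2-SVP, 14.8 kcal/mol at PBE0-D3(BJ)/def2-TZVP and 20.6 kcal/mol at ωB97M-V/def2-TZVP.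

Each of these values can also be read against the level that supplied the geometries. Taken in turn, set against B3LYP-D3(BJ)/def2-SVP, B3LYP/6-31G(d)//B3LYP-D3(BJ)/def2-SVP lowers the barrier, counted from the complex of the two partners, by 2.6 kcal/mol, both in electronic energy in the gas phase. Next, set against B3LYP-D3(BJ)/def2-SVP, PBE0-D3(BJ)/def2-SVP//B3LYP-D3(BJ)/def2-SVP lowers the barrier, counted from the complex of the two partners, by 3.1 kcal/mol, both in electronic energy in the gas phase. Finally, set against B3LYP-D3(BJ)/def2-SVP, PBE0-D3(BJ)/def2-TZVP//B3LYP-D3(BJ)/def2-SVP lowers the barrier, counted from the complex of the two partners, by 3.7 kcal/mol, both in electronic energy in the gas phase.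

The path then reaches the product, and the last question is the energy between its ends. The step has a reaction energy in electronic energy between the minima at the two ends of the path at B3LYP-D3(BJ)/def2-SVP in the gas phase that comes to -31.3 kcal/mol. The step has a reaction energy in electronic energy between the minima at the two ends of the path at ωB97M-V/def2-TZVP//B3LYP-D3(BJ)/def2-SVP in the gas phase that comes to -34.2 kcal/mol.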